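Student: People quote "the barrier" for this loss of sulfur dioxide, but which number is that, when one saddle point can carry several?

Tutor: Start with the drawing, `N#CC[C:6]1=[CH:8][CH2:3][O:4][S@:9](=O)[CH2:7]1>>N#CC[C:6]([CH:8]=[CH2:3])=[CH2:7].O=[S:9]=[O:4]`. In the six-membered ring of the reactant, C6 carries the cyanomethyl group and a double bond to C8. C3 is a methylene joined to O4, C7 is a methylene joined to S9, and S9 holds one further oxygen outside the ring. Going from left to right, C7-S9 and C3-O4 break. C7-C6 and C8-C3 each rise to a double bond, C6-C8 drops to a single bond, and O4-S9 gains double-bond character. The step drawn here, read from left to right, is a retro-hetero-Diels-Alder loss of sulfur dioxide from a sultine to a diene.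

So there are several things to ask. How high is the saddle point above this ring? What happens to that height when vibrations enter the energy? And what happens when the method changes while the structures stay put?

We need a reference point for all of these. Unless something else is named, an energy here is an electronic energy at ωB97M-V/def2-TZVP on geometries from B3LYP-D3(BJ)/def2-SVP in the gas phase, and a barrier is counted from the reactant at its lowest located minimum. This step's numbers are for its exo transition state, which lies above the endo one. For this step the calculation finds a barrier in electronic energy above the reactant at its lowest located minimum at ωB97M-V/def2-TZVP//B3LYP-D3(BJ)/def2-SVP in the gas phase that comes to 28.3 kcal/mol.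

Now take the kinds of energy one at a time. With zero-point energy included, the step has a barrier in electronic energy with zero-point energy above the reactant at its lowest located minimum at ωB97M-V/def2-TZVP//B3LYP-D3(BJ)/def2-SVP in the gas phase that comes to 26.3 kcal/mol. Enthalpy comes next, with a barrier in enthalpy above the reactant at its lowest located minimum at ωB97M-V/def2-TZVP//B3LYP-D3(BJ)/def2-SVP in the gas phase that comes to 26.6 kcal/mol. The harmonic treatment of free energy brings a barrier in free energy (harmonic, 1 atm) above the reactant at its lowest located minimum at ωB97M-V/def2-TZVP//B3LYP-D3(BJ)/def2-SVP in the gas phase that comes to 25.7 kcal/mol. Changing the standard state gives a barrier in free energy (harmonic, 1 M) above the reactant at its lowest located minimum at ωB97M-V/def2-TZVP//B3LYP-D3(BJ)/def2-SVP in the gas phase that comes to 25.7 kcal/mol.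

The treatment of low modes after Grimme places the entropy of each vibration between that of a harmonic oscillator and that of a free rotor, nearer the rotor the softer the vibration, while zero-point energy and enthalpy stay harmonic. This treatment brings a barrier in free energy (low modes after Grimme, 1 atm) above the reactant at its lowest located minimum at ωB97M-V/def2-TZVP//B3LYP-D3(BJ)/def2-SVP in the gas phase that comes to 26.0 kcal/mol. Its counterpart at the other standard state is a barrier in free energy (low modes after Grimme, 1 M) above the reactant at its lowest located minimum at ωB97M-V/def2-TZVP//B3LYP-D3(BJ)/def2-SVP in the gas phase that comes to 26.0 kcal/mol.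

Now return to the bare electronic energy, keep the structures and change the method. On the geometries optimised at B3LYP-D3(BJ)/def2-SVP, the saddle point's and those of the minima on both sides, the barrier in electronic energy above the reactant at its lowest located minimum in the gas phase comes to 22.7 kcal/mol at B3LYP-D3(BJ)/def2-SVP, 18.4 kcal/mol at B3LYP-D3(BJ)/def2-TZVP, 32.4 kcal/mol at M06-2X/6-31G(d), 29.0 kcal/mol at ωB97X-D/6-311+G(d,p) and 28.3 kcal/mol at ωB97M-V/def2-TZVP. Each level can also be set beside the one that made the geometries. For the first of these, in electronic energy in the gas phase, the change from B3LYP-D3(BJ)/def2-SVP to B3LYP-D3(BJ)/def2-TZVP//B3LYP-D3(BJ)/def2-SVP lowers the barrier, counted from the reactant at its lowest located minimum, by 4.3 kcal/mol. For the next, in electronic energy in the gas phase, the change from B3LYP-D3(BJ)/def2-SVP to ωB97X-D/6-311+G(d,p)//B3LYP-D3(BJ)/def2-SVP raises the barrier, counted from the reactant at its lowest located minimum, by 6.3 kcal/mol. For the last, in electronic energy in the gas phase, the change from B3LYP-D3(BJ)/def2-SVP to M06-2X/6-31G(d)//B3LYP-D3(BJ)/def2-SVP raises the barrier, counted from the reactant at its lowest located minimum, by 9.7 kcal/mol.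

That leaves one question: where does the step lead, once the diene and sulfur dioxide have formed?

The step has a reaction energy in electronic energy between the minima at the two ends of the path at ωB97M-V/def2-TZVP//B3LYP-D3(BJ)/def2-SVP in the gas phase that comes to 8.2 kcal/mol.

It also has a reaction energy in electronic energy between the minima at the two ends of the path at B3LYP-D3(BJ)/def2-SVP in the gas phase that comes to 10.7 kcal/mol.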